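Notes to self on what "the barrier" means for this cycloaddition. Start with the drawn structures. The azide `N#CC[N:5]=[N+:4]=[N-:3]` carries a methylene on N5, and that methylene carries a cyano group; N3 is the free end of the chain, with N4 in the middle. The alkene `O=C(C(F)(F)F)[CH:9]=[CH2:7]` has a bare methylene end, C7, while C9 carries the carbonyl carbon of a trifluoromethyl ketone. Two bonds form, N5-C9 and N3-C7, and the product `N#CC[N:5]1[N:4]=[N:3][CH2:7][C@H:9]1C(=O)C(F)(F)F` is a five-membered ring. C9-C7 drops to a single bond, and so does N5-N4.

Before any number, the blind forecast. The forecaster reasoned that the trifluoromethyl ketone would make the alkene a good acceptor and would bring the barrier below that of a plain alkene. It thought the cyano group would deactivate the azide, so the barrier should stay moderate. For the reaction energy the forecaster argued that two pi bonds would be traded for two sigma bonds and that the azide would give up its cumulated arrangement, so heat should be released. It expected ring formation and lost conjugation at C9 to temper this slightly.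

Convention for what comes next: unless something else is named, an energy here is an electronic energy at ωB97M-V/def2-TZVP on geometries from B3LYP-D3(BJ)/def2-SVP in the gas phase, and a barrier is counted from the separated molecules. For the climb to the saddle point, whose reacting atoms make a ring of five, the calculation gives a 17.6 kcal/mol barrier in electronic energy above the separated molecules at ωB97M-V/def2-TZVP//B3LYP-D3(BJ)/def2-SVP in the gas phase. On the barrier, the blind forecast of 18.5 kcal/mol for the barrier in electronic energy above the separated molecules at ωB97M-V/def2-TZVP//B3LYP-D3(BJ)/def2-SVP in the gas phase came out 0.9 kcal/mol too high, which counts as a hit. The product side comes out with a -29.3 kcal/mol reaction energy in electronic energy between the separate, relaxed molecules of the two sides at ωB97M-V/def2-TZVP//B3LYP-D3(BJ)/def2-SVP in the gas phase. The blind forecast of -31.0 kcal/mol for the reaction energy in electronic energy between the separate, relaxed molecules of the two sides at ωB97M-V/def2-TZVP//B3LYP-D3(BJ)/def2-SVP in the gas phase came out 1.7 kcal/mol too low, which counts as a hit.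

Now the kind of energy, same saddle point throughout. With zero-point energy I get an 18.9 kcal/mol barrier in electronic energy with zero-point energy above the separated molecules at ωB97M-V/def2-TZVP//B3LYP-D3(BJ)/def2-SVP in the gas phase. The enthalpy version is an 18.2 kcal/mol barrier in enthalpy above the separated molecules at ωB97M-V/def2-TZVP//B3LYP-D3(BJ)/def2-SVP in the gas phase. The free energy is another matter: going from electronic energy to free energy (harmonic, 1 atm) at B3LYP-D3(BJ)/def2-SVP in the gas phase raises the barrier, counted from the separated molecules, by 15.1 kcal/mol. That leaves a 32.6 kcal/mol barrier in free energy (harmonic, 1 atm) above the separated molecules at ωB97M-V/def2-TZVP//B3LYP-D3(BJ)/def2-SVP in the gas phase. Treating the low modes differently yields a 33.1 kcal/mol barrier in free energy (low modes after Grimme, 1 atm) above the separated molecules at ωB97M-V/def2-TZVP//B3LYP-D3(BJ)/def2-SVP in the gas phase. The standard state of a free energy for dissolved species is a fixed concentration of each species, one mole per litre, in place of a fixed gas pressure. Quoted that way, the harmonic value is a 30.7 kcal/mol barrier in free energy (harmonic, 1 M) above the separated molecules at ωB97M-V/def2-TZVP//B3LYP-D3(BJ)/def2-SVP in the gas phase, and with the low-mode treatment it is a 31.2 kcal/mol barrier in free energy (low modes after Grimme, 1 M) above the separated molecules at ωB97M-V/def2-TZVP//B3LYP-D3(BJ)/def2-SVP in the gas phase.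

Last, the level of theory on fixed geometries: keeping the structures of the saddle point and of the minima on both sides as B3LYP-D3(BJ)/def2-SVP gave them, the barrier in electronic energy above the separated molecules in the gas phase is 10.2 kcal/mol at B3LYP-D3(BJ)/def2-SVP, 8.6 kcal/mol at B3LYP-D3(BJ)/6-31G(d), 14.0 kcal/mol at PBE0-D3(BJ)/def2-TZVP and 17.6 kcal/mol at ωB97M-V/def2-TZVP. Against the geometry's own level, going from B3LYP-D3(BJ)/def2-SVP to B3LYP-D3(BJ)/6-31G(d)//B3LYP-D3(BJ)/def2-SVP, in electronic energy in the gas phase, lowers the barrier, counted from the separated molecules, by 1.6 kcal/mol. Likewise, going from B3LYP-D3(BJ)/def2-SVP to PBE0-D3(BJ)/def2-TZVP//B3LYP-D3(BJ)/def2-SVP, in electronic energy in the gas phase, raises the barrier, counted from the separated molecules, by 3.8 kcal/mol.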